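Let us put the reactant on the board, `C[C:9](C)=[CH:7]O[C:1](=O)[NH2:6]`, and read what sits where. C9 is an alkene carbon carrying two methyl groups. Its partner in the double bond, C7, carries one hydrogen and an oxygen, and that oxygen leads on to C1. C1 is a carbonyl carbon, and besides its two oxygens it bears the amino nitrogen N6. On the other side of the arrow we have `C[C:9](C)([CH:7]1O[C:1]1=O)[NH2:6]`. There C7, C1 and the bridging oxygen make a ring of three atoms, the carbonyl oxygen is still on C1, and N6 now sits on C9 next to the two methyl groups.

So the bookkeeping is short. C1-C7 forms, and that closes the small ring. C9-N6 forms. C1-N6 breaks. C9-C7 drops to a single bond. The reacting atoms C1, C7, C9 and N6 make up a ring of four atoms at the transition state.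

What would one expect from the drawing alone? The forecaster reasoned that the electrons of the double bond would push at C1, and that positive character would then load onto C9 with its two methyl groups. It reasoned that the nitrogen would let go of C1 only once C1 had become tetrahedral, and that the lone pair of the nitrogen would be captured by C9 afterwards. The forecaster concluded that the departure from C1 would come before the arrival at C9, and that the path would run in two stages through one transition state. The forecaster judged that the product should lie well above the reactant, so the transition state was expected to be late. The forecaster thought the barrier would be very large, since a small ring with a carbonyl group would be forming while an amide-type bond would be breaking unaided.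

Now we walk the path, and we need our conventions: the level is B3LYP-D3(BJ)/def2-SVP in the gas phase and the energies are given in electronic energy, unless something else is named; a barrier is counted from the minimum at the reactant end of the path. Also, bond orders are Wiberg bond orders in the IAO basis.

We begin at the reactant end of the bond-changing stretch and look at how C1 stands to C7 and how N6 stands to its two carbons: 1% into the stretch of the path in which the bonds change, the electronic energy at B3LYP-D3(BJ)/def2-SVP in the gas phase stands at 43.3 kcal/mol above the minimum at the reactant end of the path; C1-C7 is 2.09 Å long (bond order 0.05), C9-N6 is 2.66 Å long (0.00), C1-N6 is 1.42 Å long (1.06).

Where does the top of the path lie? In the calculation the transition state comes at 49% of the stretch of the path in which the bonds change. On its position, the blind forecast that the transition state would be late does not hold: judged by how far the bond changes have come, the transition state is central. The height of that top is a barrier in electronic energy above the minimum at the reactant end of the path at B3LYP-D3(BJ)/def2-SVP in the gas phase that comes to 84.7 kcal/mol. Single points on the same geometries give a barrier in electronic energy above the minimum at the reactant end of the path at ωB97M-V/def2-TZVP//B3LYP-D3(BJ)/def2-SVP in the gas phase that comes to 83.7 kcal/mol. The blind forecast of 55.0 kcal/mol for the barrier in electronic energy above the minimum at the reactant end of the path at B3LYP-D3(BJ)/def2-SVP in the gas phase came out 29.7 kcal/mol too low.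

Next we go to the product end of the stretch and ask the same three bonds where they stand: 100% into the stretch of the path in which the bonds change, the electronic energy at B3LYP-D3(BJ)/def2-SVP in the gas phase stands at 47.6 kcal/mol above the minimum at the reactant end of the path; C1-C7 is 1.47 Å long (bond order 0.91), C9-N6 is 1.48 Å long (0.97), C1-N6 is 2.20 Å long (0.12).

Do the bonds change one after the other? For the ring closure and the nitrogen's departure, along the path C1-C7 changes before C1-N6. As for the two bonds of the nitrogen, the blind forecast that C1-N6 would change before C9-N6 along the path stays open: the calculation does not settle it. And regarding the shape of the path as a whole, the forecast that the path would run in two stages does not hold: the path has a single stage.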